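Read the left side of this drawing with care: `Cc1csc([C@@:5](c2n[nH]/c(=N\C(=O)c3c(F)cccc3F)s2)([O:6][C:1](C)=[O:2])[CH3:4])n1>>C[C:1]([OH:2])=[O:6].Cc1csc([C:5](c2n[nH]/c(=N\C(=O)c3c(F)cccc3F)s2)=[CH2:4])n1`. C5 carries four groups: the methyl carbon C4, with H4 among its hydrogens; the acetate oxygen O6; and two rings. The first ring has five members, among them a sulfur and a nitrogen, and it bears a methyl group. The second ring also has five members, among them a sulfur and two neighbouring nitrogens, one of which bears a hydrogen. The remaining carbon of that second ring has a double bond to an outside nitrogen, and this nitrogen is acylated: its carbonyl group is attached to a benzene ring with a fluorine on both carbons beside the point of attachment.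

On the acetate side, O6 is joined to C1, and C1 has a double bond to O2 and a single bond to a methyl group. The atoms run in a chain, C4, C5, O6, C1, O2, with H4 on C4.

On the right of the drawing stand acetic acid and a molecule with a double bond between C5 and C4. This is a loss of acetic acid from an acetate. O2-H4 forms, while O6-C5 and C4-H4 break. C1-O2 turns into a single bond, C1-O6 turns into a double bond, and C5-C4 turns into a double bond.

Several things are open. How long are the three bonds that form or break at the transition state? For the two that break, the optimised structures give O6-C5 at 1.45 Å at the reactant end of the path and a C4-H4 distance of 1.08 Å at the reactant end. For the one that forms, the computed value is an O2-H4 distance of 0.99 Å at the end of the path. Between these pictures, the computation yields an O2-H4 length of 1.43 Å and O6-C5 at 2.15 Å and C4-H4 at 1.24 Å at the saddle point.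

What do the bonds look like when counted by electrons instead of distance? A word on terms: the bond orders are Wiberg values, computed with GFN2-xTB. Around H4, the saddle point has a C4-H4 bond order of 0.55 at the saddle and an O2-H4 bond order of 0.27. Around C5, the calculation gives an O6-C5 bond order of 0.21 and a C5-C4 bond order of 1.29. Around C1, the acetate unit shows a C1-O2 bond order of 1.45 and a C1-O6 bond order of 1.46.

How high is the barrier, and where do the products lie? For the energies, gas-phase electronic energy is meant, measured from the minimum at the start of the path. Behind both energies and geometries stands the neural network potential OrbMol v2. The potential mimics ωB97M-V/def2-TZVPD. Each electronic energy carries a correction from a small network trained on related steps at the potential's target DFT level. The climb comes out as a 45.7 kcal/mol barrier. For the balance between the two sides, the computed figure is a 0.4 kcal/mol reaction energy between the two end minima, with the products together as one complex. The barrier comes from one starting conformer. Electronic energies contain no zero-point energy, while a hydrogen moves in this step. A hydrogen bond that is not drawn joins the former H4 to a ring nitrogen at the end.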